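`C[C:6]([O:5][C@H:9](c1ccco1)[CH:3]=[CH2:2])=[CH2:7]>>C[C:6](=[O:5])[CH2:7][CH2:2]/[CH:3]=[CH:9]/c1ccco1`

`CCO[C@@H:9]([CH:3]=[CH2:2])[O:5][C:6](C)=[CH2:7]>>CCO/[CH:9]=[CH:3]/[CH2:2][CH2:7][C:6](C)=[O:5]`

The pair shown is made of two reactions of a single class: from left to right as drawn, a Claisen-type [3,3]-sigmatropic rearrangement of an allyl vinyl or allyl aryl ether, sulfide or amine each time.

One group separates the two reactions: the 2-furyl member carries a 2-furyl group on C9 where the ethoxy member carries an ethoxy group. On the left-hand side of each reaction stands an open-chain ether, in which O5 joins C9 to C6. C9 also bears C3, double-bonded to the terminal methylene C2, and C6 bears a methyl group and a double bond to C7, a second terminal methylene. On the right-hand side stands an open-chain ketone. In both reactions the right-hand side has a new bond, C7-C2, and O5-C9 is lost, so O5 is attached to C6 alone. C6-O5 rises to a double bond, the carbonyl group of the ketone. C9-C3 rises to a double bond. C7-C6 drops to a single bond, and so does C3-C2, which leaves C7 and C2 as two adjacent methylene carbons between C6 and C3. The varied group sits on C9 on each side, directly on an atom whose bonds change: on the left-hand side C9 is the carbon that holds O5, and on the right-hand side it is one end of the double bond to C3.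

At neither level is a structure relaxed again: reactants and products stand as optimised at B3LYP-D3(BJ)/def2-SVP; which member has the lower, that is the more negative, reaction energy is said only for differences above 1.0 kcal/mol; what is compared throughout is the electronic reaction energy in the gas phase; either member's reaction energy is a difference between the reactant and the product, each at its lowest located minimum: right-hand side less left-hand side.

The reaction energies at M06-2X/def2-TZVP are -24.1 kcal/mol (the 2-furyl member) and -17.8 kcal/mol (the ethoxy member); the two differ by 6.3 kcal/mol, with the 2-furyl member the lower.

At ωB97M-V/def2-TZVP, -25.0 kcal/mol is computed as the reaction energy of the 2-furyl member, -19.2 kcal/mol as that of the ethoxy member: the 2-furyl member is lower in reaction energy by 5.8 kcal/mol.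

The difference, the ethoxy member's reaction energy less the 2-furyl member's, is itself a reaction energy: that of a formal exchange, the ethoxy member's reaction run forwards and the 2-furyl member's run backwards.

From M06-2X/def2-TZVP to ωB97M-V/def2-TZVP, -0.9 kcal/mol is the shift of the 2-furyl member's reaction energy and -1.4 kcal/mol that of the ethoxy member's; that takes the difference from +6.3 kcal/mol to +5.8 kcal/mol: a change of 0.5 kcal/mol.

For this class the count runs over 1,459 pairs, which draw on 1,490 reactions: by size, reaction energies shift by 2.6 kcal/mol in the median and differences change by 0.3 kcal/mol; eight in ten differences change by no more than 0.5 kcal/mol; 1,037 pairs can be ranked at M06-2X/def2-TZVP, and at ωB97M-V/def2-TZVP the ranking is unchanged in 982, reversed in none and lost, as too close, in 55; this pair was itself counted.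

If the pair is a new one of this class, carry the difference at M06-2X/def2-TZVP over unchanged; eight times out of ten the difference at ωB97M-V/def2-TZVP lies within 0.5 kcal/mol of that; the lower member stays the lower in 982 of 1,037 pairs that can be ranked; for a single reaction energy the median shift is 2.6 kcal/mol, two times the difference's 0.3 kcal/mol or more; the 0.5 kcal/mol reflects how the differences scatter, not how accurate either level is.

For this pair the rule is off by 0.5 kcal/mol, a miss within the 0.5 kcal/mol that covers eight pairs in ten; the 2-furyl member stays the lower member, at M06-2X/def2-TZVP and at ωB97M-V/def2-TZVP.

How often such an estimate holds was counted on some computed cases of the class; for further cases it may hold less often.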